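What does this step make of its reactant, and which bonds between the named atoms are new or gone on the product side? In the reactant `CNC(=O)[C@H:8]([CH3:3])[O:1][C:2](=[S:6])SC`, the stereocentre C8 carries a hydrogen, the methyl carbon C3, the carbonyl carbon of a methylamide group and the oxygen O1. O1 links C8 to the thiocarbonyl carbon C2, which also bears a methylthio group and the doubly bonded sulfur S6. H3 is one of the three hydrogens on C3. The step as drawn is `CNC(=O)[C@H:8]([CH3:3])[O:1][C:2](SC)=[S:6]>>CNC(=O)[CH:8]=[CH2:3].CS[C:2](=[O:1])[SH:6]`. As drawn, from left to right, this step is a Chugaev elimination. The one reactant molecule gives two product molecules. The first is `[CH2:3]=[CH:8]C(=O)NC`, an acrylamide with a methyl group on nitrogen; its alkene carbons are C3 and C8, and the amide carbonyl sits on C8. The second is `CS[C:2](=[O:1])[SH:6]`, in which C2 is a carbonyl carbon bearing the methylthio group and the thiol sulfur S6. H3 passes from C3 to S6: H3-S6 is the new bond, and H3-C3 is lost. C8-O1 breaks. C3-C8 rises to a double bond, O1-C2 rises to a double bond, and C2-S6 drops to a single bond. At the transition state, the reacting atoms form a ring of six atoms. By reaction energy is meant the difference between the separate, relaxed molecules of the two sides; electronic energies in the gas phase are used throughout; both levels are run on one set of geometries, from B3LYP-D3(BJ)/def2-SVP. This step's reaction energy reads 14.6 kcal/mol at M06-2X/def2-TZVP and 14.0 kcal/mol at ωB97M-V/def2-TZVP: the reaction energy shifts by -0.6 kcal/mol. For this class (148 counted steps), the same change of level shifts the reaction energy by -0.8 kcal/mol in the median, by -1.5 kcal/mol to -0.3 kcal/mol in eight of ten; this step is among those counted and lies inside that span. As to a further step of the class, its reaction energy at M06-2X/def2-TZVP less 0.8 kcal/mol stands for the one at ωB97M-V/def2-TZVP, usually to within 0.7 kcal/mol, that span's farthest reach from its median; what the margin covers is the shift's spread among the counted steps, not the error of either level. On this step: 14.6 kcal/mol less 0.8 kcal/mol gives 13.8 kcal/mol; the calculation at ωB97M-V/def2-TZVP has 14.0 kcal/mol; the difference, 0.2 kcal/mol, is inside the margin.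

How often such an estimate holds was counted on some computed cases of the class; for further cases it may hold less often.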